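`C[C@:5]12[CH:11]=[CH:7][C@H:8]([C:10](=O)[O:9]1)[C:6](CO)=[CH:1]2`

What happens to the barrier for losing carbon dioxide from this bicyclic lactone when the methyl group on C5 becomes a trifluoromethyl group?

Let us start with what the drawing shows. The methyl member reacts as `C[C@:5]12[CH:11]=[CH:7][C@H:8]([C:10](=O)[O:9]1)[C:6](CO)=[CH:1]2>>C[c:5]1[cH:11][cH:7][cH:8][c:6](CO)[cH:1]1.O=[C:10]=[O:9]`. C5 carries the methyl group and O9, and it is also bonded to C11 and C1. C8 carries C10, the carbonyl carbon of the lactone bridge, and it is also bonded to C7 and C6. The hydroxymethyl group sits on C6. Two bonds break, C5-O9 and C8-C10. The bridge of O9 and C10 leaves as carbon dioxide. What stays behind is a benzene ring of six carbons.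

The other member is `O=[C:10]1[C@@H:8]2[CH:7]=[CH:11][C@:5](C(F)(F)F)([O:9]1)[CH:1]=[C:6]2CO`. It has a trifluoromethyl group on C5 in place of the methyl group, and nothing else differs except that its skeleton is drawn as the mirror image. The hand is arbitrary, since both enantiomers of each member react alike. The changed group sits directly on an atom that loses a bond, right beside O9.

What would one expect from the structures alone? The forecaster expected C5-O9 to stretch ahead of C8-C10. It reasoned that C5 would then turn electron-poor, with a partial positive charge. The forecaster thought a methyl group would support that carbon by donating electron density. It argued that a trifluoromethyl group would pull density away through the bonds and raise the energy of any structure with positive character on C5. The forecaster concluded that the methyl member would have the lower barrier, and it guessed a figure for the gap.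

The level is ωB97M-V/def2-TZVP//B3LYP-D3(BJ)/def2-SVP in the gas phase and the energies are given in electronic energy, unless something else is named; a barrier is counted from the reactant at its lowest located minimum. The blind forecast that the methyl member would have the lower barrier holds: the barrier in electronic energy above the reactant at its lowest located minimum at ωB97M-V/def2-TZVP//B3LYP-D3(BJ)/def2-SVP in the gas phase for the trifluoromethyl member, 20.2 kcal/mol, is higher than that for the methyl member, 16.0 kcal/mol. On the gap between the two members, the blind forecast of 3.0 kcal/mol for the gap by which the methyl member would lie below the other, both barriers taken in electronic energy above the reactant at its lowest located minimum at ωB97M-V/def2-TZVP//B3LYP-D3(BJ)/def2-SVP in the gas phase, came out 1.2 kcal/mol too small, which counts as a hit. Stated for the pair, the barrier in electronic energy above the reactant at its lowest located minimum at ωB97M-V/def2-TZVP//B3LYP-D3(BJ)/def2-SVP in the gas phase of the methyl member lies 4.2 kcal/mol below that of the trifluoromethyl member.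

Now take each member's transition state. By bond order is meant the Wiberg bond order in the IAO basis, by charge the IAO charge, at B3LYP-D3(BJ)/def2-SVP. The transition state is early in both members. The changed group stands on C5. The bond to ask about is C5-O9, with C8-C10 as its partner. C5-O9 is further along than C8-C10 at the transition state of the methyl member, and at the transition state of the trifluoromethyl member, C8-C10 is less advanced than C5-O9.

How evenly do the two breaking bonds change? The synchronicity at the transition state of the methyl member, 0.58, is smaller than that at the transition state of the trifluoromethyl member, 0.70. And what of C5 itself? The charge on C5 at the transition state of the methyl member, 0.21 e, is more positive than that at the transition state of the trifluoromethyl member, 0.14 e. The two members are about the same in the mean share of their change in bond order that the two breaking bonds have made, the charge on C8, the charge on O9 and the charge on C10, all at the transition state.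

At the end of the step stand the substituted benzene and carbon dioxide, and the reaction energy in electronic energy between the separate, relaxed molecules of the two sides at ωB97M-V/def2-TZVP//B3LYP-D3(BJ)/def2-SVP in the gas phase for the methyl member, -39.8 kcal/mol, is higher than that for the trifluoromethyl member, -43.9 kcal/mol. Finally, for the reader's own comparison, the barrier in electronic energy above the reactant at its lowest located minimum at B3LYP-D3(BJ)/def2-SVP in the gas phase for the trifluoromethyl member, 14.7 kcal/mol, is higher than that for the methyl member, 10.7 kcal/mol.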